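`C[S:6]C.Fc1ccc([CH2:7][Br:2])cc1`

Two methyl groups sit on S6, and C7 is a methylene carbon that bears Br2 and a benzene ring with a fluorine atom para to it. The step as drawn is `C[S:6]C.Fc1ccc([CH2:7][Br:2])cc1>>C[S+:6](C)[CH2:7]c1ccc(F)cc1.[Br-:2]`. The step drawn here, read from left to right, is a bimolecular alkylation of a sulfide by an alkyl halide to a sulfonium salt. On the right-hand side S6 carries three carbon groups and a formal positive charge, and Br2 stands alone as bromide with a formal negative charge. Comparing the two sides, the bond S6-C7 forms and the bond C7-Br2 breaks.

From the structures one would expect the lone pairs on S6 to attack C7 from the side opposite Br2. The two bond changes should be coupled through a single transition state with no intermediate between them. The path should therefore run in one concerted stage. The forecaster thought that the aryl ring would lower the barrier by conjugation with the partial positive charge on C7. Bromide should be a good leaving group, and sulfur should be a soft nucleophile well matched to the carbon-bromine bond. The forecaster argued that the polar continuum would stabilise the separation of charge, and that this would ease the climb from the complex. The forecaster judged that S6-C7 would change earlier than C7-Br2. The forecaster mistakenly took a neutral nucleophile and a good leaving group to mean that bond formation should run ahead of bond breaking, though such a pairing usually favours the reverse. The transition state was expected to be central.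

Attention now turns to the calculation. Energies are given in electronic energy at B3LYP-D3(BJ)/ma-def2-SVP (with p functions on hydrogen) in a conductor-like polarizable continuum model of acetonitrile, unless something else is named, and a barrier is counted from the complex of the two partners; the geometries were optimised in that medium too. Bond orders are Wiberg bond orders in the IAO basis. The atoms to watch are S6, C7 and Br2. At 3% of the stretch of the path in which the bonds change the electronic energy at B3LYP-D3(BJ)/ma-def2-SVP (with p functions on hydrogen) in a conductor-like polarizable continuum model of acetonitrile is 2.9 kcal/mol above the complex of the two partners, with S6-C7 at 3.13 Å (bond order 0.04), C7-Br2 at 2.14 Å (0.82). On the shape of the path, the blind forecast that the path would run in one stage holds: the path runs in one stage.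

Where does the transition state lie? The transition state lies at 45% of the stretch of the path in which the bonds change. The blind forecast that the transition state would be central holds: judged by how far the bond changes have come, the transition state is central.

How high is that transition state? The climb comes out as a barrier in electronic energy above the complex of the two partners at B3LYP-D3(BJ)/ma-def2-SVP (with p functions on hydrogen) in a conductor-like polarizable continuum model of acetonitrile that comes to 8.6 kcal/mol. Beside it stands a barrier in electronic energy above the complex of the two partners at ωB97M-V/def2-TZVP//B3LYP-D3(BJ)/ma-def2-SVP (with p functions on hydrogen) in a conductor-like polarizable continuum model of acetonitrile that comes to 16.4 kcal/mol. For the height, the blind forecast of 18.0 kcal/mol for the barrier in electronic energy above the complex of the two partners at B3LYP-D3(BJ)/ma-def2-SVP (with p functions on hydrogen) in a conductor-like polarizable continuum model of acetonitrile was 9.4 kcal/mol too high.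

Do the two bonds change together or one after the other? C7-Br2 is half changed at 38% of the stretch of the path in which the bonds change, and S6-C7 is half changed at 64% of that stretch. C7-Br2 is further along than S6-C7 at the transition state. The blind forecast that S6-C7 would change before C7-Br2 along the path does not hold: along the path S6-C7 lags behind C7-Br2.

For S6-C7 and C7-Br2 once more, at 99% of the stretch of the path in which the bonds change the electronic energy at B3LYP-D3(BJ)/ma-def2-SVP (with p functions on hydrogen) in a conductor-like polarizable continuum model of acetonitrile is 3.1 kcal/mol below the complex of the two partners, with S6-C7 at 2.00 Å (bond order 0.83), C7-Br2 at 3.18 Å (0.03). The point at 99% of that stretch is not the path's end: its energy stands 7.2 kcal/mol above the minimum at the product end of the path. The calculation gives a -10.3 kcal/mol reaction energy in electronic energy between the minima at the two ends of the path at B3LYP-D3(BJ)/ma-def2-SVP (with p functions on hydrogen) in a conductor-like polarizable continuum model of acetonitrile.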